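How high is the barrier of the step below, and how does the quoted figure depend on the kind of energy and the level of theory?

The step is `COC(=O)C[N+:6]([BH3-:8])=[C:3](C)C>>COC(=O)C[N:6]([BH2:8])[CH:3](C)C`. On the left, N6 carries the formal positive charge and has three neighbours: a methylene group that leads on to the ester group, the boron B8, and C3, joined to it by a double bond. C3 bears two methyl groups. B8 is formally negative and bears three hydrogens, H8 among them. On the right, the former H8 is bonded to C3, and both formal charges are gone. H8-C3 forms, B8-H8 breaks and C3-N6 drops to a single bond.

The step drawn here, read from left to right, is a hydride shift from boron to carbon in the Lewis adduct of a borane and an imine. The step starts from the Lewis adduct of the borane and the imine, and the B-N bond stays; the saddle point and the path are computed here for that adduct alone, in the gas phase.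

How high does the saddle point of this shift stand? What becomes of that height when the kind of energy or the level changes? And where does the path end?

Unless something else is named, barriers are counted from the reactant at its lowest located minimum and given in electronic energy, in the gas phase, at ωB97M-V/def2-TZVP//B3LYP-D3(BJ)/def2-SVP. On that footing, the calculation arrives at a barrier of 24.1 kcal/mol above the reactant at its lowest located minimum, in electronic energy at ωB97M-V/def2-TZVP//B3LYP-D3(BJ)/def2-SVP in the gas phase.

Next in line comes a barrier of 22.9 kcal/mol above the reactant at its lowest located minimum, in electronic energy with zero-point energy at ωB97M-V/def2-TZVP//B3LYP-D3(BJ)/def2-SVP in the gas phase. The enthalpy of activation is the difference in enthalpy between the saddle point and the reactant. Here the same saddle point has a barrier of 22.4 kcal/mol above the reactant at its lowest located minimum, in enthalpy at ωB97M-V/def2-TZVP//B3LYP-D3(BJ)/def2-SVP in the gas phase. The harmonic treatment leads on to a barrier of 24.0 kcal/mol above the reactant at its lowest located minimum, in free energy (harmonic, 1 atm) at ωB97M-V/def2-TZVP//B3LYP-D3(BJ)/def2-SVP in the gas phase. The treatment of the low modes then gives a barrier of 23.6 kcal/mol above the reactant at its lowest located minimum, in free energy (low modes after Grimme, 1 atm) at ωB97M-V/def2-TZVP//B3LYP-D3(BJ)/def2-SVP in the gas phase. For the other standard state, the two stand as a barrier of 24.0 kcal/mol above the reactant at its lowest located minimum, in free energy (harmonic, 1 M) at ωB97M-V/def2-TZVP//B3LYP-D3(BJ)/def2-SVP in the gas phase and a barrier of 23.6 kcal/mol above the reactant at its lowest located minimum, in free energy (low modes after Grimme, 1 M) at ωB97M-V/def2-TZVP//B3LYP-D3(BJ)/def2-SVP in the gas phase.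

The level used for the geometry offers the same comparison as shifts. At B3LYP-D3(BJ)/def2-SVP in the gas phase, electronic energy with zero-point energy in place of electronic energy lowers the barrier, counted from the reactant at its lowest located minimum, by 1.2 kcal/mol. At B3LYP-D3(BJ)/def2-SVP in the gas phase, enthalpy in place of electronic energy lowers the barrier, counted from the reactant at its lowest located minimum, by 1.7 kcal/mol. At B3LYP-D3(BJ)/def2-SVP in the gas phase, free energy (harmonic, 1 atm) in place of electronic energy moves the barrier, counted from the reactant at its lowest located minimum, by 0.1 kcal/mol: the two values count as about the same. At B3LYP-D3(BJ)/def2-SVP in the gas phase, free energy (low modes after Grimme, 1 atm) in place of electronic energy moves the barrier, counted from the reactant at its lowest located minimum, by 0.5 kcal/mol: the two values count as about the same.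

Now the geometries stay as they are and the level of the energy changes. With the saddle point and the minima on both sides kept as optimised at B3LYP-D3(BJ)/def2-SVP, the barrier in electronic energy above the reactant at its lowest located minimum in the gas phase comes to 26.0 kcal/mol at B3LYP-D3(BJ)/def2-SVP, 24.3 kcal/mol at M06-2X/6-31G(d), 23.6 kcal/mol at PBE0-D3(BJ)/def2-TZVP, 24.7 kcal/mol at ωB97X-D/def2-TZVP and 24.1 kcal/mol at ωB97M-V/def2-TZVP. Each of these levels can also be set against the level of the geometry. From B3LYP-D3(BJ)/def2-SVP to M06-2X/6-31G(d)//B3LYP-D3(BJ)/def2-SVP the barrier, counted from the reactant at its lowest located minimum, falls by 1.7 kcal/mol; both barriers are in electronic energy in the gas phase. From B3LYP-D3(BJ)/def2-SVP to PBE0-D3(BJ)/def2-TZVP//B3LYP-D3(BJ)/def2-SVP the barrier, counted from the reactant at its lowest located minimum, falls by 2.4 kcal/mol; both barriers are in electronic energy in the gas phase. From B3LYP-D3(BJ)/def2-SVP to ωB97X-D/def2-TZVP//B3LYP-D3(BJ)/def2-SVP the barrier, counted from the reactant at its lowest located minimum, falls by 1.3 kcal/mol; both barriers are in electronic energy in the gas phase.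

That leaves the end of the path, with the former H8 on C3. The step has a reaction energy that comes to -23.9 kcal/mol between the minima at the two ends of the path, in electronic energy at ωB97M-V/def2-TZVP//B3LYP-D3(BJ)/def2-SVP in the gas phase. The same path shows a reaction energy that comes to -23.8 kcal/mol between the minima at the two ends of the path, in electronic energy at B3LYP-D3(BJ)/def2-SVP in the gas phase.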